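`CC/[CH:9]=[N+:8](/C)[O-:4].CO[CH:1]=[CH2:7]>>CC[C@H:9]1[N:8](C)[O:4][CH2:7][C@H:1]1OC`

`CC/[CH:9]=[N+:8](/C)[O-:4].C[CH:1]=[CH2:7]>>CC[C@@H:9]1[N:8](C)[O:4][CH2:7][C@@H:1]1C`

Read from left to right, both reactions drawn here are of one class: each is a 1,3-dipolar cycloaddition of a nitrone to an alkene.

In both reactions the nitrone is the same molecule: C9 carries an ethyl group and one hydrogen and is double-bonded to N8, N8 carries a methyl group and a formal positive charge, and O4, singly bonded to N8, carries a formal negative charge. The alkene keeps one frame as well, a double bond C1-C7 with an unsubstituted methylene end at C7. The new bonds are also the same: C9-C1 forms and O4-C7 forms, joining the two ends of the nitrone's three-atom unit to the two alkene carbons. No bond breaks as drawn; C9-N8 drops to a single bond and C1-C7 drops to a single bond. The one group that differs stands on C1, an atom at which a new bond forms. The alkene of the methoxy member is methyl vinyl ether, with a methoxy group attached to C1 through its oxygen; the alkene of the methyl member is propene, with a methyl group on C1. Each product is a neutral isoxazolidine, a saturated ring of five atoms running O4, N8, C9, C1, C7, with the methyl group on N8, the ethyl group on C9 and the varied group on C1.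

Two barriers that lie 1.0 kcal/mol or less apart count as too close to call; the geometries come from B3LYP-D3(BJ)/def2-SVP for both levels; the kind of energy and the medium stay the same throughout: electronic energy, in the gas phase; the zero of both barriers is the separated molecules. Each member's transition state is the exo one; the endo paths are not compared here. For the methoxy member the barrier at B3LYP/def2-SVP is 25.5 kcal/mol, for the methyl member it is 20.9 kcal/mol: the methyl member has the lower barrier, by 4.6 kcal/mol. At B3LYP-D3(BJ)/def2-SVP, the methoxy member has a barrier of 17.5 kcal/mol and the methyl member one of 12.7 kcal/mol; between the two lies a gap of 4.8 kcal/mol, the methyl member being the lower. With the change of level the methoxy member's barrier moves by -8.0 kcal/mol and the methyl member's by -8.2 kcal/mol; taken as the methyl member's barrier less the methoxy member's, the gap is -4.6 kcal/mol at B3LYP/def2-SVP and -4.8 kcal/mol at B3LYP-D3(BJ)/def2-SVP, a move of 0.2 kcal/mol. With 348 pairs of 443 reactions of this class counted, a barrier's move has a median size of 8.8 kcal/mol, a gap's move one of 0.5 kcal/mol, and eight of ten gaps move by no more than 0.9 kcal/mol; of the 245 pairs with a called gap at B3LYP/def2-SVP the order is the same at B3LYP-D3(BJ)/def2-SVP for 228, the other way round for none and too close to call for 17; this pair is one of those counted. With a further pair of the class in view, what the gap is at B3LYP/def2-SVP serves as the estimate at B3LYP-D3(BJ)/def2-SVP, and eight of ten stay within 0.9 kcal/mol of that; a barrier by itself moves by 8.8 kcal/mol in the median, at least twice as far as a gap (0.5 kcal/mol); none of these numbers says how accurate either level is. This pair's gap moves by 0.2 kcal/mol, within the allowance of 0.9 kcal/mol; the pair's order holds: the methyl member has the lower barrier at B3LYP/def2-SVP and at B3LYP-D3(BJ)/def2-SVP.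

How often such an estimate holds was counted on some computed cases of the class; for further cases it may hold less often.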